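In `C[C@@]1(C2CC2)C[C@@H:8]2[CH:2]=[CH:1][C@H:9]1[N:5]=[N:6]2>>C[C@@]1(C2CC2)C[CH:8]=[CH:2][CH:1]=[CH:9]1.[N:6]#[N:5]` the bonds to look at are C8-N6 and N5-C9. As drawn, from left to right, this step is a retro-Diels-Alder loss of dinitrogen from the bicyclic adduct of an azine and an alkene.

What does the reactant consist of? It is a bridged bicyclic molecule with C8 and C9 as its bridgeheads. Three bridges of two atoms each join them: C2 and C1 with their double bond, N5 and N6 with theirs, and a methylene group bound to a quaternary carbon.

What sits at the reacting carbons? C8 bears one hydrogen and the methylene group. C9 bears one hydrogen and the quaternary carbon, which carries a methyl group and a cyclopropyl group.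

What changes between the two sides? C8-N6 and N5-C9 break, and no bond forms between atoms that were apart. N6-N5 rises to a triple bond and leaves as dinitrogen. C8-C2 and C9-C1 each rise to a double bond and C1-C2 drops to a single bond, in a six-membered carbon ring whose atoms C8 and C9 now bear no nitrogen.

The geometries come from B3LYP-D3(BJ)/def2-SVP; the barriers, electronic energies in the gas phase, count from the reactant at its lowest located minimum. From B3LYP-D3(BJ)/def2-SVP to ωB97M-V/def2-TZVP this step's barrier goes from 7.7 kcal/mol to 11.3 kcal/mol: by +3.6 kcal/mol. Eight of ten of the 376 steps of its class computed alike show a move between +2.8 kcal/mol and +3.8 kcal/mol, with a median of +3.3 kcal/mol: this step lies inside that span. For a next step computed alike expect the barrier at ωB97M-V/def2-TZVP within 0.5 kcal/mol of its barrier at B3LYP-D3(BJ)/def2-SVP plus the class's median: eight of ten or more of the counted steps lay inside. With nothing added this step's barrier at B3LYP-D3(BJ)/def2-SVP lies 3.6 kcal/mol from the one at ωB97M-V/def2-TZVP; the class's median brings it to 11.0 kcal/mol, which is 0.3 kcal/mol off: within the allowance. None of the 376 steps counted is this step.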